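The bond to be made in `C/[N:7]=[CH:2]/[C:6](C)=[CH2:4]>>C[N:7]1[CH2:4][C:6](C)=[CH:2]1` is C4-N7, and no bond is broken outright. By its class are meant the steps of two public data sets, computed anew, that share its pattern of bonds formed, broken and changed in order between the same elements. The reactant, `[CH2:4]=[C:6](C)/[CH:2]=[N:7]/C`, is an open-chain azadiene, the methyl-substituted imine of an unsaturated aldehyde. Its four reacting atoms run in the sequence N7, C2, C6, C4: a carbon-nitrogen double bond between N7 and C2 is joined through the single bond C6-C2 to a carbon-carbon double bond between C6 and C4. N7 carries a methyl group and no hydrogen. C2 carries one hydrogen, C6 carries a methyl group, and C4 is a methylene end with two hydrogens. The carbon of each methyl group bears no label and stands outside the bonds that change. Neither structure carries a formal charge, and reactant and product are isomers, with one molecule on each side of the arrow and no partner involved. No hydrogen changes place. The new bond C4-N7 joins the two ends of the chain. C6-C4 drops to a single bond, C2-N7 drops to a single bond, and C6-C2 rises to a double bond. At the saddle point the reacting atoms form a ring of four atoms. The product, `C[C:6]1=[CH:2][N:7](C)[CH2:4]1`, holds a new four-membered ring of one nitrogen and three carbon atoms. N7 now bears its methyl group and two ring bonds, C4 is a ring methylene, C2 keeps its hydrogen on the new ring double bond, and C6 keeps its methyl group on that same double bond. Both barriers are electronic energies in the gas phase, counted from the minimum at the reactant end of the path, on geometries from B3LYP-D3(BJ)/def2-SVP. Between B3LYP/def2-SVP and B3LYP-D3(BJ)/def2-SVP this step's barrier moves by -0.1 kcal/mol: from 48.9 kcal/mol to 48.8 kcal/mol. Over 261 steps of the class, computed alike, that change has a median of -0.1 kcal/mol; its middle eight tenths run from -0.7 kcal/mol to +0.4 kcal/mol: this step lies inside that span. The class's median move, -0.1 kcal/mol, is small: what counts on a next step of this class computed alike is the allowance: the barrier at B3LYP/def2-SVP with the median added came within 0.6 kcal/mol of the barrier at B3LYP-D3(BJ)/def2-SVP in eight of ten or more of these steps. On this step itself 48.9 kcal/mol with the median added gives 48.8 kcal/mol, 0.0 kcal/mol from the 48.8 kcal/mol at B3LYP-D3(BJ)/def2-SVP: within that allowance; without the median added the miss is 0.1 kcal/mol; this step is itself among the 261 steps counted.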